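The forecaster thought of a ring of six atoms on seeing `C[CH:8](C)[C:1](C)(C)[O:6][CH:9]=[O:7]>>C[C:8](C)=[C:1](C)C.[O:6]=[CH:9][OH:7]`.

The step drawn here, read from left to right, is an ester pyrolysis (syn elimination of an acid from a carboxylic or carbonic ester).

I read the drawing slowly. C1 carries two methyl groups and the oxygen O6. C8 is its neighbour, with two methyl groups and H8. O6 leads to C9, and C9 carries the carbonyl oxygen O7. Now the changes. H8-O7 forms. H8-C8 breaks. C1-O6 breaks. C8-C1 rises to a double bond. O6-C9 rises to a double bond, and C9-O7 drops to a single bond. I commit to that and move on.

I follow the forecaster now. The forecaster reasoned that the tertiary center at C1 would stabilize positive charge on the breaking bond. It argued that this should ease the barrier. The forecaster reasoned that the tetrasubstituted double bond should ease it further. The formate was expected to work mildly against the step, with an oxygen slightly less basic than that of an acetate. The forecaster concluded that the tertiary carbon should outweigh this. It expected a barrier below those of simple primary esters.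

Then the lengths. The forecaster expected C1-O6 to be strongly stretched at the transition state, since ionic character should concentrate there. It expected H8-C8 to be moderately extended, with the hydrogen still closer to carbon than to oxygen. The forecaster reasoned that the hydrogen transfer should trail the carbon-oxygen cleavage. It judged the transition state central all the same, roughly midway between reactant and product.

Now I open the calculation. I fix the terms: unless something else is named, an energy here is an electronic energy at B3LYP-D3(BJ)/def2-SVP in the gas phase, and a barrier is counted from the minimum at the reactant end of the path.

The climb comes out as a 40.8 kcal/mol barrier in electronic energy above the minimum at the reactant end of the path at B3LYP-D3(BJ)/def2-SVP in the gas phase.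

The blind forecast of 41.0 kcal/mol for the barrier in electronic energy above the minimum at the reactant end of the path at B3LYP-D3(BJ)/def2-SVP in the gas phase came out 0.2 kcal/mol too high, which counts as a hit.

The step as a whole carries a 7.9 kcal/mol reaction energy in electronic energy between the minima at the two ends of the path at B3LYP-D3(BJ)/def2-SVP in the gas phase.

I go to the geometry. I begin with the carbon-hydrogen bond, where the reactant has an H8-C8 distance of 1.10 Å at the reactant end of the path. The saddle point has an H8-C8 distance of 1.24 Å at the transition state.

The forecast of 1.35 Å for H8-C8 came out 0.11 Å too long.

Next, the carbon-oxygen bond. The reactant has a C1-O6 distance of 1.47 Å at the reactant end of the path. The saddle point has a C1-O6 distance of 2.21 Å at the transition state.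

The forecast of 2.05 Å for C1-O6 came out 0.16 Å too short.

The receiving side remains. The optimised saddle point has an H8-O7 distance of 1.44 Å, and the path ends with an H8-O7 distance of 0.99 Å at the product end of the path.

Lengths are settled, so I turn to the electrons. By bond order is meant the Wiberg bond order in the IAO basis, by charge the IAO charge.

The bond order of H8-C8 at the transition state, 0.54, is larger than that of C1-O6, 0.22. The forming bond shows an H8-O7 bond order of 0.28 at the transition state. Around the ring I count a C8-C1 bond order of 1.25, an O6-C9 bond order of 1.50 and a C9-O7 bond order of 1.47.

A look at two atoms. H8 carries 0.14 e on H8 at the reactant end of the path, then 0.26 e on H8 at the transition state. O6 carries -0.35 e on O6 at the reactant end of the path, then -0.53 e on O6 at the transition state.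

What about the course of the path? Along the path the bonds change in one stage. Along the path H8-C8 and H8-O7 change together.

How far has each bond come at the saddle point? H8-O7 stands at 35% of its change in bond order at the transition state. H8-C8 stands at 44% of its change in bond order. C1-O6 stands at 74% of its change in bond order.

At the transition state, C1-O6 is further along than H8-O7. At the transition state, C1-O6 is further along than H8-C8.

On average the three forming and breaking bonds stand at 51% of their change in bond order at the transition state.

The blind forecast that the transition state would be central holds: the saddle point is central.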